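`COCc1cccc([C:4]#[N+:8][S-:3])c1.Br[C:5]#[CH:2]>>COCc1cccc(-[c:4]2[n:8][s:3][cH:2][c:5]2Br)c1`

`CCOc1cccc([C:4]#[N+:8][S-:3])c1.Br[C:5]#[CH:2]>>CCOc1cccc(-[c:4]2[n:8][s:3][cH:2][c:5]2Br)c1`

The two reactions drawn here belong to one class: read from left to right, each is a 1,3-dipolar cycloaddition of a nitrile sulfide to an alkyne.

The single change between the two structures is one group on the benzene ring: the methoxymethyl member carries a methoxymethyl group there, joined to the ring through its methylene carbon, and the ethoxy member carries an ethoxy group, joined to the ring through its oxygen. Each group holds two carbons and one oxygen, linked in a different sequence. In both members the group stands meta to the ring carbon that bears C4. It is on no atom that gains a bond and next to none; it sits further off.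

The rest of the drawing is shared. In each nitrile sulfide the benzene ring is attached to C4, C4 is triply bonded to N8, and N8 is bonded to S3, with a formal positive charge on N8 and a formal negative charge on S3. The partner in both reactions is a bromoalkyne: C5 bears the bromine, C2 bears the hydrogen, and C5-C2 is a triple bond. Two new bonds form, C4-C5 and S3-C2, and no bond breaks. C4-N8 and C5-C2 stop being triple bonds and become ring bonds.

Each product is an isothiazole, a five-membered ring of sulfur, nitrogen and three carbons. It carries the substituted benzene ring on C4, bromine on C5 and hydrogen on C2.

The two barriers have the same kind of zero: the separated molecules; no structure is optimised anew for either level: the geometries are those of B3LYP-D3(BJ)/def2-SVP; electronic energy and the gas phase apply to every barrier here; at 1.0 kcal/mol or less a gap counts as too close to call.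

At B3LYP/def2-SVP the barrier is 16.4 kcal/mol for the methoxymethyl member and 17.5 kcal/mol for the ethoxy member: the two lie 1.1 kcal/mol apart, and the methoxymethyl member has the lower barrier.

At B3LYP-D3(BJ)/def2-SVP, the methoxymethyl member has a barrier of 7.2 kcal/mol and the ethoxy member one of 7.6 kcal/mol; at 0.4 kcal/mol apart the two are too close to call.

The methoxymethyl member's barrier moves by -9.2 kcal/mol from B3LYP/def2-SVP to B3LYP-D3(BJ)/def2-SVP, the ethoxy member's by -9.9 kcal/mol; with its sign, as the ethoxy member's barrier less the methoxymethyl member's, the gap reads +1.1 kcal/mol and then +0.4 kcal/mol: a move of 0.7 kcal/mol.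

Taking the counted pairs of the class together, 312 pairs of 247 reactions, the median size of a barrier's move is 7.7 kcal/mol, that of a gap's move 0.3 kcal/mol; 0.8 kcal/mol or less is the move of eight gaps in ten; counted over the 111 pairs whose gap is called at B3LYP/def2-SVP: the same order at B3LYP-D3(BJ)/def2-SVP in 79, the other order in 5, too close to call in 27; this pair is one of those counted.

When a further pair of the class is taken up, the gap at B3LYP/def2-SVP carries over to B3LYP-D3(BJ)/def2-SVP as it is, within 0.8 kcal/mol in eight cases of ten; against a gap's 0.3 kcal/mol, a barrier's own median move is 7.7 kcal/mol: twice as much or more; these numbers leave aside how near either level comes to the truth.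

Here the gap moves by 0.7 kcal/mol, which is within the allowance of 0.8 kcal/mol; the pair's order, called at B3LYP/def2-SVP, comes too close to call at B3LYP-D3(BJ)/def2-SVP.

How often such an estimate holds was counted on some computed cases of the class; for further cases it may hold less often.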